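Given only the drawing `N#Cc1ccc(/[N:3]=[CH:5]/[C:4](C(F)(F)F)=[N+:8]=[N-:6])cc1>>N#Cc1ccc(-[n:3]2[cH:5][c:4](C(F)(F)F)[n:8][n:6]2)cc1`, the forecaster thought first of an open chain folding into a five-membered ring. The step drawn here, read from left to right, is a ring closure of an alpha-diazoimine to a 1,2,3-triazole. Read along the drawing, the chain runs from N3, the imine nitrogen that bears the para-cyanophenyl ring, through the imine carbon C5 to C4, which carries the trifluoromethyl group and the diazo unit, and ends at N8 and the terminal nitrogen N6. N3-N6 is the one new bond, joining the two ends of that chain, and none is drawn as breaking.

The forecaster reasoned that the lone pair of N3 would swing onto N6. It pictured six electrons of the imine, the carbon-diazo linkage and that lone pair reorganising in a pericyclic-type closure. Such a closure should be fast because the chain would already stand head to tail and the product should gain stabilisation from its new ring. The cyano group was thought to drain electron density from N3 and weaken its lone pair as a nucleophile. That should raise the barrier a little. The trifluoromethyl group on C4 was mistakenly thought to make N6 slightly less electrophilic, which would add a second small penalty, though this electron-withdrawing group in fact makes N6 more electrophilic. Neither group should block the closure. The forecaster argued that conjugation through the aryl ring and the pull toward the triazole would hold the barrier down. The forecaster concluded that a product so much more stable than the reactant should bring the transition state early. It pictured a long N3-N6 contact with only partial overlap, and the distances along the chain should only be starting to even out toward their values in the ring.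

The energy profile is the place to begin. The level is ωB97M-V/def2-TZVP//B3LYP-D3(BJ)/def2-SVP in the gas phase, the energies are given in electronic energy with zero-point energy and a barrier is counted from the minimum at the reactant end of the path, unless something else is named. The path has a single stage. The triazole `N#Cc1ccc(-n2cc(C(F)(F)F)nn2)cc1` closes it, with a reaction energy of -20.3 kcal/mol at ωB97M-V/def2-TZVP//B3LYP-D3(BJ)/def2-SVP in the gas phase, in electronic energy with zero-point energy, between the minima at the two ends of the path. Reaching the transition state takes a barrier of 8.6 kcal/mol at ωB97M-V/def2-TZVP//B3LYP-D3(BJ)/def2-SVP in the gas phase, in electronic energy with zero-point energy, above the minimum at the reactant end of the path. The blind forecast of 11.0 kcal/mol for the barrier in electronic energy with zero-point energy above the minimum at the reactant end of the path at ωB97M-V/def2-TZVP//B3LYP-D3(BJ)/def2-SVP in the gas phase proved 2.4 kcal/mol too high.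

Geometry comes next, and the new bond is the one to ask about. The calculation has N3-N6 at 1.36 Å at the product end of the path. The optimised structure at the top of the climb has N3-N6 at 2.30 Å at the transition state. The forecast of 2.10 Å for N3-N6 proved 0.20 Å too short.

The electronic side of the closure is a matter for the bond orders. Bond orders are Wiberg bond orders in the IAO basis and charges are IAO charges, at B3LYP-D3(BJ)/def2-SVP. The new bond appears as N3-N6 with a bond order of 0.29 at the transition state. Along the chain the computed structure has C5-C4 with a bond order of 1.20, N3-C5 with a bond order of 1.66 and N8-N6 with a bond order of 2.27. N3-N6 has covered 20% of the way to its product bond order. The blind forecast that the transition state would be early holds: the transition state is early.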